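`CO[C:10]1=[C:1](C)[C@H:5]2[C:2](=O)[O:3][C@@H:8]1[C:4](C(F)(F)F)=[CH:7]2>>O=[C:2]=[O:3].CO[c:10]1[cH:8][c:4](C(F)(F)F)[cH:7][cH:5][c:1]1C`

`CO[C:4]1=[CH:7][C@@H:5]2[C:2](=O)[O:3][C@H:8]1[C:10](OC)=[C:1]2C>>CO[c:4]1[cH:7][cH:5][c:1](C)[c:10](OC)[cH:8]1.O=[C:2]=[O:3]`

The two reactions shown share their class: either one, taken from left to right as drawn, is a retro-Diels-Alder loss of carbon dioxide from the bicyclic adduct of a 2-pyrone and an alkyne.

Both members start from one bicyclic skeleton, and both give carbon dioxide. On each left-hand side stands a single molecule: a six-membered carbon ring C1, C5, C7, C4, C8, C10, bridged between C5 and C8 by the carbonyl carbon C2 and the ring oxygen O3, with a methyl group on C1 and a methoxy group on C10. Each right-hand side holds two molecules, carbon dioxide and a substituted benzene ring. Two bonds are gone on the right-hand side, C5-C2 and C8-O3. C2, O3 and the carbonyl oxygen make up the carbon dioxide, in which O3-C2 rises to a double bond. In the benzene ring, C5-C7, C5-C1, C4-C8 and C8-C10, single on the left-hand side, gain double-bond character, and C7-C4 and C1-C10, double on the left-hand side, become bonds of the same ring. The changed group stands on C4: a trifluoromethyl group in the trifluoromethyl member, a methoxy group in the methoxy member. On the left-hand side C4 is a doubly bonded ring carbon, an atom of C7-C4 and C4-C8, and it is bonded to C8, which carries the broken bond C8-O3; C5, carrying the broken bond C5-C2, lies two bonds off through C7. On the right-hand side the group stands on the benzene ring at C4, between C7 and C8 and across the ring from C1.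

The same structures, optimised at B3LYP-D3(BJ)/def2-SVP, are used for both kinds of energy, and the harmonic frequencies come from that level; the level B3LYP-D3(BJ)/def2-SVP and the gas phase are common to the four reaction energies; a difference of 1.0 kcal/mol or less is too close to call; above that, the lower reaction energy is the more negative or less positive one; for both members the reaction energy is taken between the separate, relaxed molecules of the two sides, right-hand side less left-hand side; a molecule's zero-point-corrected energy takes in, beside the electronic energy, the energy that its harmonic vibrations keep at absolute zero.

For the reaction energy in electronic energy the calculation returns -49.9 kcal/mol for the trifluoromethyl member and -48.5 kcal/mol for the methoxy member; the two differ by 1.4 kcal/mol, with the trifluoromethyl member the lower.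

In the zero-point-corrected energy the trifluoromethyl member shows a reaction energy of -52.1 kcal/mol, the methoxy member one of -50.6 kcal/mol; the two differ by 1.5 kcal/mol, with the trifluoromethyl member the lower.

The difference, the methoxy member's reaction energy less the trifluoromethyl member's, is what a formal exchange would cost or give: the methoxy member's reaction forwards together with the trifluoromethyl member's backwards.

The step from electronic energy to the zero-point-corrected energy changes the reaction energy of the trifluoromethyl member by -2.2 kcal/mol and that of the methoxy member by -2.1 kcal/mol; with its sign, the difference is +1.4 kcal/mol before and +1.5 kcal/mol after the change, 0.1 kcal/mol apart.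

For 329 counted pairs from 247 reactions of the class, one reaction energy shifts by 1.8 kcal/mol and a pair's difference by 0.1 kcal/mol (median sizes); in eight pairs out of ten the difference changes by 0.2 kcal/mol at most; a lower member is named in electronic energy in 250 pairs; in the zero-point-corrected energy that member stays lower in 243, gives way in none, and the call is too close in 7; the pairs counted for the class include this pair.

If a pair is a new one of this class, take the difference in the zero-point-corrected energy to be its value in electronic energy: within 0.2 kcal/mol of that value eight times out of ten; of the 250 ranked pairs the ranking survives in 243; one reaction energy alone shifts by 1.8 kcal/mol in the median, at least double the 0.1 kcal/mol of a difference; the counts compare one setting with the other and give no verdict on the harmonic treatment.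

Carried over unchanged, this pair's difference would be off by 0.1 kcal/mol, within the 0.2 kcal/mol allowed; the ranking is the same both times: the trifluoromethyl member lies lower in electronic energy and in the zero-point-corrected energy.

How often such an estimate holds was counted on some computed cases of the class; for further cases it may hold less often.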